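The groups on and next to the reacting atoms can be read off the two structures of the step: `C/[N:8]=[C:1](\C1CC1)[CH-:4][N+:2]#[C:3]c1ccc(Br)cc1>>C[n:8]1[c:1](C2CC2)[cH:4][n:2][c:3]1-c1ccc(Br)cc1`. The step drawn here, read from left to right, is a ring closure of a C-imidoyl nitrile ylide to an imidazole. The reactant holds an open chain of five atoms, running N8, C1, C4, N2, C3, with N8 and C3 as its two ends. At one end, N8 carries a methyl group and is joined by a double bond to C1. C1 bears a cyclopropyl group. C4, the next atom of the chain, carries one hydrogen and the formal negative charge. N2 carries the formal positive charge and is joined by a triple bond to C3. At the other end, C3 bears a phenyl ring with a bromine atom in the para position. The product is a neutral imidazole, and its five-membered ring contains both nitrogen atoms. The one new bond is C3-N8, which joins the two ends of the chain. The drawing shows no bond that breaks. C3 passes from two bonded neighbours to three, and N8 does the same. C1-N8 drops to a single bond. C4-C1 rises to a double bond. C3-N2 drops to a double bond. The formal charges on C4 and N2 are gone on the product side. Throughout this class one molecule becomes another; everything here is at B3LYP-D3(BJ)/def2-SVP in the gas phase, the geometries and harmonic frequencies too; both reaction energies are taken between the reactant and the product, each at its lowest located minimum, the reactant side's energy being taken off the product side's; ideal gases, 1 atm for each species, 298.15 K: so the free energies are defined; the entropy term is the step's change of entropy times minus the temperature, and entropy that is lost gives that term a plus sign. The correction of this step is +5.3 kcal/mol: its reaction energy is -62.0 kcal/mol in electronic energy and -56.7 kcal/mol in free energy. Of this correction +2.1 kcal/mol is zero-point energy and thermal enthalpy and +3.2 kcal/mol the entropy term. Class aside, over 17,607 computed steps in which one molecule becomes another, none larger than 26 non-hydrogen atoms, the median correction is +0.1 kcal/mol, four in five from -1.6 kcal/mol to +3.1 kcal/mol; without a class to go by, the rule by the count of molecules gives the estimate: the electronic reaction energy itself, with a margin of 3.0 kcal/mol. In this class by itself 77 steps are counted: a median correction of +4.9 kcal/mol, with four in five from +3.8 kcal/mol to +5.8 kcal/mol; the step told here stands inside that range. The reaction energy in free energy of a further step of this class is estimated as its electronic reaction energy plus 4.9 kcal/mol, the margin being 1.1 kcal/mol, the greatest distance from the median inside that range; at least four in five of the counted steps lie within it; what the margin covers is the correction's spread, not the error of a reaction energy. On this step the rule by the count of molecules adds nothing: -62.0 kcal/mol against -56.7 kcal/mol computed, 5.3 kcal/mol apart, outside the count's margin of 3.0 kcal/mol. With the class's median instead, -62.0 kcal/mol plus 4.9 kcal/mol makes -57.1 kcal/mol, 0.4 kcal/mol away from the computed -56.7 kcal/mol, inside the class's margin of 1.1 kcal/mol; on this step the class's rule is the closer of the two.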